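Two bonds have to change in `c1c[c:1]([N+:7]#[C-:5])ccc1C1CC1>>c1c[c:1]([C:5]#[N:7])ccc1C1CC1`: C1-C5 and C1-N7. The step drawn here, read from left to right, is a rearrangement of an isocyanide to a nitrile.

The reactant is a benzene ring with two groups on it, para to each other. C1 is the ring carbon that carries the isocyano group, and the cyclopropyl group stands on the ring carbon para to C1. The other four ring carbons each bear one hydrogen. In the isocyano group, C1 is bonded to N7, and N7 is joined by a triple bond to C5, the end atom of the group. As drawn, N7 carries a formal positive charge and C5 a formal negative charge, and the molecule as a whole is neutral. C1 and C5 share no bond in the reactant: the three reacting atoms form a chain, C1, N7, C5, with N7 in the middle.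

The cyclopropyl group is a three-membered carbon ring, joined to the benzene ring through one of its carbons, and its other two carbons are methylene carbons. Its bonds are drawn the same on both sides, and so are the bonds of the benzene ring. The carbon-nitrogen triple bond is drawn triple on both sides as well. The two sides of the drawing hold the same atoms, one molecule on each side.

C1-C5 forms and C1-N7 breaks. In the product, C1 bears C5, C5 bears N7 through the triple bond, and N7 is now the end atom. This is a cyano group, and neither C5 nor N7 carries a formal charge.

Both barriers count from the reactant at its lowest located minimum, at B3LYP-D3(BJ)/def2-SVP in the gas phase, with geometries and harmonic frequencies of that level; in this class one molecule passes through the saddle point. Zero-point energy is what a molecule's vibrations keep at absolute zero; a barrier takes in its change from starting point to saddle point. In electronic energy 41.8 kcal/mol, with zero-point energy 40.2 kcal/mol: this reaction's correction comes to -1.6 kcal/mol. 192 reactions counted for the class: a median correction of -1.6 kcal/mol, four in five between -1.8 kcal/mol and -1.6 kcal/mol. A margin of 0.2 kcal/mol around the electronic barrier less 1.6 kcal/mol took in at least four in five of these reactions: keep it for a further reaction. Here: 40.2 kcal/mol with the median correction, 40.2 kcal/mol by the calculation: 0.0 kcal/mol apart, inside the margin.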